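`c1ccc([N+:3](=[CH2:7])[O-:9])cc1.N#CC[C:1]#[CH:6]>>N#CC[C:1]1=[CH:6][CH2:7][N:3](c2ccccc2)[O:9]1`

`COC(=O)C[N+:3](=[CH2:7])[O-:9].N#CC[C:1]#[CH:6]>>COC(=O)C[N:3]1[CH2:7][CH:6]=[C:1](CC#N)[O:9]1`

Taken from left to right as drawn, the one reaction is a 1,3-dipolar cycloaddition of a nitrone to an alkyne and so is the other.

Common to the phenyl member and the (methoxycarbonyl)methyl member is the alkyne partner, a terminal alkyne whose C6 carries hydrogen and whose C1 carries a methylene bearing the cyano group. Common as well is the reacting core of the nitrone: C7, a methylene end, is doubly bonded to N3, and O9 is singly bonded to N3. On the left-hand side of each reaction stand these two separate molecules, with a formal positive charge on N3 and a formal negative charge on O9. On the right-hand side stands one neutral molecule containing a five-membered ring of C1, C6, C7, N3 and O9. That ring holds two bonds absent from the left-hand side: C7-C6 forms and O9-C1 forms. C7-N3 drops to a single bond, and C6-C1, a triple bond on the left-hand side, is a double bond on the right-hand side. No pair of atoms bonded on the left-hand side is parted. The one group that is changed is the substituent on N3: a phenyl ring in the phenyl member, and a methylene carrying the methyl ester in the (methoxycarbonyl)methyl member. On both sides of each reaction it is bonded directly to N3, an atom whose bond to C7 changes.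

Lower means further towards the negative; at 1.0 kcal/mol or less apart, two reaction energies are too close to call; both reaction energies are defined alike: the difference between the separate, relaxed molecules of the two sides, with the left-hand side subtracted; the reaction energies compared come from the single level B3LYP-D3(BJ)/def2-SVP, for the gas phase; structures are not part of the comparison: reactants and products are those of B3LYP-D3(BJ)/def2-SVP, and so are the harmonic frequencies; in the free energies the temperature is 298.15 K and each molecule is an ideal gas at 1 atm; a product that is one molecule has less free motion than the two reactants had, and only the free energy counts that loss of entropy.

In electronic energy, -58.1 kcal/mol is computed as the reaction energy of the phenyl member, -58.5 kcal/mol as that of the (methoxycarbonyl)methyl member; the two differ by 0.4 kcal/mol: too close to call.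

Taken in free energy, the reaction energy is -41.5 kcal/mol in the phenyl member's case and -39.9 kcal/mol in the (methoxycarbonyl)methyl member's: a difference of 1.6 kcal/mol, and the phenyl member lies lower.

The difference, the (methoxycarbonyl)methyl member's reaction energy less the phenyl member's, is what a formal exchange would cost or give: the (methoxycarbonyl)methyl member's reaction forwards together with the phenyl member's backwards.

The phenyl member's reaction energy shifts by +16.6 kcal/mol between electronic energy and free energy; the (methoxycarbonyl)methyl member's shifts by +18.6 kcal/mol: the difference goes from -0.4 kcal/mol to +1.6 kcal/mol, a change of 2.0 kcal/mol.

For this class the count runs over 299 pairs, which draw on 305 reactions: by size, reaction energies shift by 16.8 kcal/mol in the median and differences change by 0.5 kcal/mol; eight in ten differences change by no more than 1.1 kcal/mol; of 191 pairs with a lower member in electronic energy, that member is still the lower in free energy in 175, the other one in none, and the call is too close in 16; this pair was itself counted.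

Looking ahead to the next pair of this class, estimate the difference in free energy by the one in electronic energy; eight times out of ten the two lie within 1.1 kcal/mol; the lower member stays the lower in 175 of 191 pairs that can be ranked; the 0.5 kcal/mol of a difference compares with 16.8 kcal/mol for a reaction energy on its own: at least double; the accuracy of the harmonic treatment is not what these counts test.

This pair: a change of 2.0 kcal/mol in the difference, outside the 1.1 kcal/mol that covers eight pairs in ten; and a ranking is possible in free energy (the phenyl member lower) but not in electronic energy.

How often such an estimate holds was counted on some computed cases of the class; for further cases it may hold less often.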